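Notes to self, groups at the reacting atoms come first. In `COC(=O)[N-:7][N+:4](C)=[CH2:6]`, N7 carries the formal negative charge and a methoxycarbonyl group, N4 carries the formal positive charge and a methyl group, and C6 is a methylene end double-bonded to N4. In `COC(=O)C[C:5]#[CH:8]`, C5 and C8 are the two alkyne carbons: C8 bears one hydrogen, and C5 bears a side chain, a methylene carrying a methyl ester group. The whole step as drawn: `COC(=O)[N-:7][N+:4](C)=[CH2:6].COC(=O)C[C:5]#[CH:8]>>COC(=O)C[C:5]1=[CH:8][N:7](C(=O)OC)[N:4](C)[CH2:6]1`. As drawn, from left to right, this step is a 1,3-dipolar cycloaddition of an azomethine imine to an alkyne.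

On the product side stands `COC(=O)C[C:5]1=[CH:8][N:7](C(=O)OC)[N:4](C)[CH2:6]1`, one neutral molecule with a five-membered ring. Two bonds are new: C6-C5 forms between the methylene end of the azomethine imine and the alkyne carbon bearing the side chain, and N7-C8 forms between the nitrogen bearing the methoxycarbonyl group and the alkyne carbon bearing hydrogen. No bond breaks outright, and neither molecule sheds an atom. C6-N4 drops to a single bond. C5-C8, a triple bond in the alkyne, is a double bond in the product. The formal charges on N7 and N4 are gone. C6 is now a ring methylene between N4 and C5. C5 has three carbon neighbours: C8, C6 and the side-chain methylene. N7 has three neighbours as well: C8, N4 and the carbonyl carbon of its methoxycarbonyl group.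

Both levels are run on one set of geometries, from B3LYP-D3(BJ)/def2-SVP; electronic energies in the gas phase are used throughout; by reaction energy is meant the difference between the separate, relaxed molecules of the two sides. At M06-2X/def2-TZVP this step's reaction energy is -65.8 kcal/mol; at ωB97M-V/def2-TZVP it is -69.4 kcal/mol, a shift of -3.6 kcal/mol. Within the class, over 448 counted steps, the median shift is -3.5 kcal/mol, with eight of ten between -4.1 kcal/mol and -2.6 kcal/mol; among those counted, this step lies inside that span. As to a further step of the class, its reaction energy at M06-2X/def2-TZVP less 3.5 kcal/mol stands for the one at ωB97M-V/def2-TZVP; 0.9 kcal/mol is the margin (how far that span reaches from its median); the margin is on the shift between the two levels alone, not on how accurate either level is. This step by the rule: -65.8 kcal/mol less 3.5 kcal/mol comes to -69.3 kcal/mol; at ωB97M-V/def2-TZVP the calculation gives -69.4 kcal/mol, 0.1 kcal/mol away, inside the margin; taken over unchanged, the value at M06-2X/def2-TZVP would lie 3.6 kcal/mol from the one at ωB97M-V/def2-TZVP.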